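Which bonds have to change in `F[C:6]([CH:2]=[CH2:4])=[CH2:9].C/[N:8]=[CH:5]/c1ccncc1>>C[N:8]1[CH2:9][C:6](F)=[CH:2][CH2:4][C@H:5]1c1ccncc1`? C4-C5 forms and C9-N8 forms. C4 and C9 lie on the molecule that carries the fluorine, on C6, while C5 and N8 lie on the molecule with the pyridine ring. C5-N8, C6-C9 and C4-C2 each drop to a single bond, and C2-C6 rises to a double bond. N8, C9, C6, C2, C4 and C5 make up the new six-membered ring of the product. As drawn, from left to right, this step is a hetero-Diels-Alder reaction of a diene with a heterodienophile. At the transition state the reacting atoms form a ring of six atoms, and its shape is endo.

What has to be known about this saddle point? How high does it stand, in which kind of energy, and counted from what? Throughout, energies are given in electronic energy at ωB97M-V/def2-TZVP//B3LYP-D3(BJ)/def2-SVP in the gas phase and a barrier is counted from the separated molecules, unless something else is named. Under that convention the calculation finds a barrier that comes to 28.3 kcal/mol in electronic energy above the separated molecules at ωB97M-V/def2-TZVP//B3LYP-D3(BJ)/def2-SVP in the gas phase.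

Is bare electronic energy the figure to quote? The next thing to ask is what the vibrations contribute at their zero point. With zero-point energy in the count, the saddle point stands at a barrier that comes to 29.8 kcal/mol in electronic energy with zero-point energy above the separated molecules at ωB97M-V/def2-TZVP//B3LYP-D3(BJ)/def2-SVP in the gas phase. Enthalpy is the next question, and here the step shows a barrier that comes to 29.0 kcal/mol in enthalpy above the separated molecules at ωB97M-V/def2-TZVP//B3LYP-D3(BJ)/def2-SVP in the gas phase. What of free energy? The step then has a barrier that comes to 43.5 kcal/mol in free energy (harmonic, 1 atm) above the separated molecules at ωB97M-V/def2-TZVP//B3LYP-D3(BJ)/def2-SVP in the gas phase. Does the treatment of the low modes matter? Their treatment after Grimme gives a barrier that comes to 44.0 kcal/mol in free energy (low modes after Grimme, 1 atm) above the separated molecules at ωB97M-V/def2-TZVP//B3LYP-D3(BJ)/def2-SVP in the gas phase.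

One more choice has to be named. The standard state of a free energy for dissolved molecules is the reference concentration at which every species is counted, a fixed molarity in place of a fixed pressure. Referred to that state, the harmonic free energy gives a barrier that comes to 41.6 kcal/mol in free energy (harmonic, 1 M) above the separated molecules at ωB97M-V/def2-TZVP//B3LYP-D3(BJ)/def2-SVP in the gas phase. The low-mode treatment, referred to the same state, gives a barrier that comes to 42.1 kcal/mol in free energy (low modes after Grimme, 1 M) above the separated molecules at ωB97M-V/def2-TZVP//B3LYP-D3(BJ)/def2-SVP in the gas phase.

From where should the count start? The separated molecules are one zero, and the complex of the two partners is another. From that complex the calculation has a barrier that comes to 30.0 kcal/mol in electronic energy above the complex of the two partners at ωB97M-V/def2-TZVP//B3LYP-D3(BJ)/def2-SVP in the gas phase. Free energy with the complex as zero gives a barrier that comes to 34.9 kcal/mol in free energy (harmonic, 1 M) above the complex of the two partners at ωB97M-V/def2-TZVP//B3LYP-D3(BJ)/def2-SVP in the gas phase. A sceptic still wants the distance between the two zeros. Counted from the complex of the two partners the barrier in electronic energy at B3LYP-D3(BJ)/def2-SVP in the gas phase is 3.1 kcal/mol higher than counted from the separated molecules. The depth of the complex is no sharp number here: in a double-zeta basis close partners borrow each other's basis functions, and that lowers both the complex and the transition state by a few kcal/mol against the separated molecules.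

Where does the step lead? The path ends with a -28.8 kcal/mol reaction energy in electronic energy between the minima at the two ends of the path at ωB97M-V/def2-TZVP//B3LYP-D3(BJ)/def2-SVP in the gas phase. The geometry's own method gives a -26.2 kcal/mol reaction energy in electronic energy between the minima at the two ends of the path at B3LYP-D3(BJ)/def2-SVP in the gas phase.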